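`FC(F)(F)[C:9]#[N+:2][S-:7].CC[C:3](C1CC1)=[O:5]`

Read off the drawing, a trifluoromethyl group sits on C9, the carbon end of the nitrile sulfide `FC(F)(F)[C:9]#[N+:2][S-:7]`; N2 stands next to C9, and S7 is the other end of the chain. In the partner `CC[C:3](C1CC1)=[O:5]`, a ketone, the carbonyl carbon C3 bears an ethyl group and a cyclopropyl group, and O5 is the carbonyl oxygen. The whole reaction is `FC(F)(F)[C:9]#[N+:2][S-:7].CC[C:3](C1CC1)=[O:5]>>CC[C@@:3]1(C2CC2)[C:9](C(F)(F)F)=[N:2][S:7][O:5]1`. As drawn, from left to right, this step is a 1,3-dipolar cycloaddition of a nitrile sulfide to a carbonyl group. This way round is one of two ways in which these two partners could add; calculation alone does not settle which way such partners take in an experiment.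

The nitrile sulfide is drawn with a triple bond C9-N2, a formal positive charge on N2 and a formal negative charge on S7. Two bonds form in the step: C9-C3 joins the two carbons, and S7-O5 joins the sulfur to the carbonyl oxygen. C3-O5 drops to a single bond, and C9-N2 is drawn as a double bond in the product `CC[C@@:3]1(C2CC2)[C:9](C(F)(F)F)=[N:2][S:7][O:5]1`, which carries neither formal charge. Its ring has five members, C3, C9, N2, S7 and O5. C3 holds four different groups there and is drawn with one defined configuration. Each barrier stands above the separated molecules; every barrier here is an electronic energy at B3LYP-D3(BJ)/def2-SVP; the structures are the gas-phase ones throughout, and a solvent model is laid on them in single-point calculations. In the gas phase this step's barrier is 13.7 kcal/mol; in a conductor-like polarizable continuum model of acetonitrile it is 16.6 kcal/mol: the change of medium shifts the barrier by +2.9 kcal/mol. Among the steps counted for the class, 49 in all, eight of ten shifts lie from +2.1 kcal/mol to +5.4 kcal/mol, around a median of +3.8 kcal/mol; this step is not one of the counted; it lies within that span; most steps with a note of their own were left out of such counts, and so was this one. When a further step of the class is taken up, the class's rule gives that step's barrier in the conductor-like model of acetonitrile as the one in the gas phase plus 3.8 kcal/mol; the margin on that is 1.7 kcal/mol, the span's greatest distance from the median; the margin is on the shift alone, not on how true the continuum model is. Taking this step as the case, 13.7 kcal/mol plus 3.8 kcal/mol is 17.5 kcal/mol; the calculation in the conductor-like model of acetonitrile gives 16.6 kcal/mol; the two lie 0.9 kcal/mol apart, inside the margin; with nothing added the gap would be 2.9 kcal/mol.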